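Two new bonds have to be made in `C[N:3]=[N+:2]=[N-:4].C[C:6]#[C:9]c1c(F)c(F)c(F)c(F)c1F>>C[n:3]1[n:2][n:4][c:9](-c2c(F)c(F)c(F)c(F)c2F)[c:6]1C`: N3-C6 and N4-C9. N3 is the azide nitrogen that carries the methyl group, and C6 is the alkyne carbon that carries the other methyl group, so N3-C6 joins the two methyl-bearing atoms. N4 is the terminal nitrogen of the azide, and C9 is the alkyne carbon that bears the pentafluorophenyl ring, so N4-C9 links the terminal nitrogen to the aryl-bearing carbon. No link is drawn as severed outright: N2 stays joined to both N3 and N4, and C6 stays joined to C9. What alters is the bonding within those links. N3-N2 and N2-N4 are drawn as double bonds in the azide and as ring bonds in the product, and C6-C9 is drawn as a triple bond in the alkyne and as a ring bond in the product. In the azide as drawn, N2 carries a formal positive charge and N4 a formal negative one; the product is drawn with neither. The fluorinated ring keeps its five carbon-fluorine bonds on both sides of the arrow. The product is a five-membered ring running N3, N2, N4, C9, C6 and back to N3, with methyl groups on N3 and C6 and the fluorinated ring on C9. The azide contributes N3, N2 and N4 to this ring, and the alkyne contributes C6 and C9.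

As drawn, from left to right, this step is a 1,3-dipolar cycloaddition of an azide to an alkyne.

The drawing leaves open how high the step climbs and where on the path its transition state stands. Throughout, energies are given in electronic energy at B3LYP-D3(BJ)/def2-SVP in the gas phase and a barrier is counted from the complex of the two partners, unless something else is named. For the bonds, bond orders are Wiberg bond orders in the IAO basis.

The atoms to look at are N3 and C6 on the one hand, N4 and C9 on the other. At 4% of the stretch of the path in which the bonds change, the electronic energy at B3LYP-D3(BJ)/def2-SVP in the gas phase is 16.8 kcal/mol above the complex of the two partners, with N3-C6 at 2.41 Å (bond order 0.09), N4-C9 at 2.54 Å (0.07).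

Where does the transition state lie? The transition state lies at 30% of the stretch of the path in which the bonds change. How high does it stand? The calculation gives a 22.5 kcal/mol barrier in electronic energy above the complex of the two partners at B3LYP-D3(BJ)/def2-SVP in the gas phase. Beside it stands a 25.4 kcal/mol barrier in electronic energy above the complex of the two partners at ωB97M-V/def2-TZVP//B3LYP-D3(BJ)/def2-SVP in the gas phase. Is this transition state early or late? Early or late is judged here by the bond orders: on average the two forming bonds have come 22% of their way at the transition state (early under 40%, late over 60%), which makes it early; the place on the way, in per cent of the stretch, is a second measure.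

The bonds to read next are again N3-C6 and N4-C9. At 52% of the stretch of the path in which the bonds change, the electronic energy at B3LYP-D3(BJ)/def2-SVP in the gas phase is 14.5 kcal/mol above the complex of the two partners, with N3-C6 at 1.91 Å (bond order 0.60), N4-C9 at 1.98 Å (0.58). The path goes on beyond the point at 52% of that stretch: the energy there is still 80.4 kcal/mol above the minimum at the product end of the path. The step carries a -65.9 kcal/mol reaction energy in electronic energy between the minima at the two ends of the path at B3LYP-D3(BJ)/def2-SVP in the gas phase.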